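In `C[C@@H:8]1[C:4](Cl)=[CH:1][CH2:5][S:6]1(=O)=O>>C/[CH:8]=[C:4](/Cl)[CH:1]=[CH2:5].O=[S:6]=O`, a methyl group and one hydrogen sit on C8, which stands between S6 and C4 and is drawn as a stereocentre. C4 carries a chlorine atom and no hydrogen. C1, doubly bonded to C4, carries one hydrogen. C5 is a methylene carbon joined to C1 and to S6. S6 carries two doubly bonded oxygen atoms besides its two ring carbons.

The step drawn here, read from left to right, is a cheletropic loss of sulfur dioxide from a 3-sulfolene to a diene.

What is the starting molecule? It is a five-membered ring of four carbons and one sulfur, with one carbon-carbon double bond, C4-C1. The chlorine stands on the alkene carbon next to the methyl-bearing carbon, so the two substituents sit on neighbouring ring atoms, C4 and C8. The other alkene carbon, C1, has the methylene carbon C5 as its neighbour.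

Which bonds break? C8-S6 breaks and C5-S6 breaks, in the same step. These are the two bonds that hold the sulfur in the ring. They join S6 to two different carbons: C8 bears the methyl group and one hydrogen, C5 bears two hydrogens. Sulfur departs with its two oxygen atoms as `O=S=O`. No two atoms that were apart in the ring become bonded.

What becomes of the four carbons left behind? They stay linked as an open chain running C8, C4, C1, C5. C8-C4 rises to a double bond. C1-C5 rises to a double bond. C4-C1 drops to a single bond. The chain is the diene `C=C/C(Cl)=C\C`.

Where do the groups end up? The methyl group stays on C8, now a doubly bonded chain end with one hydrogen, and C8 is a stereocentre no longer. The chlorine stays on C4, an inner carbon of the diene. C1 is the other inner carbon and keeps its hydrogen. C5 is the methylene end of the chain and bears no substituent.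

Counted from the minimum at the reactant end of the path, the energies are electronic, at B3LYP-D3(BJ)/def2-SVP in the gas phase; how far a bond has come is measured by the share made of its change in Wiberg bond order from end to end of the path. 23.4 kcal/mol up to the saddle point, +1.1 kcal/mol from end to end of the path. The saddle point has C8-S6 at 2.24 Å (bond order 0.38) and C5-S6 at 2.46 Å (bond order 0.28).

At the saddle point the two breaking bonds have come 56% of their way on the mean; its class, 408 steps computed alike, has a median of 54%, with eight of ten from 50% to 58%: this step lies inside that span. Cut in two at their median reaction energy, +1.1 kcal/mol, these steps part so: the half with the lower reaction energies has its saddle points at a median of 54%, the other half at 55%: in this class the two halves do not part clearly; this step is of the half with the lower reaction energies. Beside two other classes computed alike, from the most downhill on, each with its median reaction energy and the median of how far the bonds have come at its saddle points: a 1,3-dipolar cycloaddition of a nitrone to an alkyne, 223 steps: -43.3 kcal/mol, 31%; a four-electron ring opening of a 2H-oxete, 209 steps: -27.6 kcal/mol, 48%; this step's class, 408 steps: +1.1 kcal/mol, 54%. With the geometries unchanged, a better level, ωB97M-V/def2-TZVP, gives this step a barrier of 38.3 kcal/mol. For steps of this kind ωB97M-V/def2-TZVP puts the reaction energy about 13 kcal/mol higher than B3LYP-D3(BJ)/def2-SVP does, which would make it about +14 kcal/mol for this step. At ωB97M-V/def2-TZVP the median reaction energy for this step's class would be about +14 kcal/mol in place of +1.1 kcal/mol.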